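At the reacting atoms of `C1[C@@H]2C[C@@H:6]2[CH2:8][O:4]1>>C(C1C[CH2:6]1)[O+:4]=[CH-:8]`, C8 is a methylene carbon that carries H8 and one further hydrogen and stands between the ether oxygen O4 and the ring-fusion carbon C6. The class of this step gathers steps that start from one molecule, drawn from two public data sets and recomputed at one level, in each of which, as here, a carbon-hydrogen bond forms, a carbon-carbon bond breaks, a carbon-hydrogen bond breaks and a carbon-oxygen single bond becomes a double bond. Of a structure only the changing bonds, and which of them have an atom in common, decide on membership; 10 non-hydrogen atoms is the largest member's size. The reactant `C1[O:4][CH2:8][C@H:6]2C[C@@H]12` is a bicycle: a five-membered ring of one oxygen and four carbons shares a carbon-carbon edge with a cyclopropane ring. C6 is one of the two shared carbons and bears a single hydrogen. The other neighbour of O4 is an unlabelled methylene carbon attached to the second shared carbon. C8-H8 breaks and C6-H8 forms, so H8 ends up on C6. C8-C6 breaks in the same step, and this opens the five-membered ring. O4-C8 rises to a double bond. At the saddle point C6, C8 and H8 form a three-membered ring, and O4 lies outside it. In the product `[CH-:8]=[O+:4]CC1C[CH2:6]1`, C6 is a ring methylene carbon bearing the former H8 and a second hydrogen, while C8 bears one hydrogen and a formal negative charge and is doubly bonded to O4, which carries a formal positive charge. B3LYP-D3(BJ)/def2-SVP, gas phase, for energies, geometries and harmonic frequencies alike; in this class one molecule passes through the saddle point, and both barriers count from the minimum at the reactant end of the path. The energy that vibrations keep at absolute zero, the zero-point energy, differs between starting point and saddle point: that difference is added to the electronic barrier. In electronic energy the barrier is 84.1 kcal/mol, with zero-point energy 79.8 kcal/mol: this step's correction comes to -4.3 kcal/mol. 199 steps counted for the class: a median correction of -4.3 kcal/mol, four in five between -5.3 kcal/mol and -3.2 kcal/mol; this step's correction lies inside that range. A margin of 1.1 kcal/mol around the electronic barrier less 4.3 kcal/mol took in at least four in five of these steps: keep it for a further step. 84.1 kcal/mol less 4.3 kcal/mol leaves 79.8 kcal/mol; computed: 79.8 kcal/mol; the gap, 0.0 kcal/mol, lies inside the margin.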